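`CC[N+:3](=[CH2:6])[O-:4].FC(F)(F)[C:2]1=[CH:1]CCC1`

I start with what stays put. Both reactions use the same partner, `CC[N+:3](=[CH2:6])[O-:4]`: C6 is doubly bonded to N3, and N3 also carries O4 and an ethyl group. The other partner in both is a five-membered carbon ring with a C2-C1 double bond. Here is the trifluoromethyl member as drawn: `CC[N+:3](=[CH2:6])[O-:4].FC(F)(F)[C:2]1=[CH:1]CCC1>>CC[N:3]1[CH2:6][C@:2]2(C(F)(F)F)CCC[C@@H:1]2[O:4]1`. I read two new bonds off it: C6-C2 forms and O4-C1 forms. C2-C1 drops to a single bond, and C6-N3 drops to a single bond. A new five-membered ring closes through N3, C6, C2, C1 and O4.

Now the one change. C2 carries a trifluoromethyl group in `FC(F)(F)[C:2]1=[CH:1]CCC1` and a difluoromethyl group in `FC(F)[C:2]1=[CH:1]CCC1`. One fluorine gives way to a hydrogen. The group sits directly on C2, and C2 is a reacting atom: it gains the bond to C6.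

Three things are open. How high is each barrier? Does the change at C2 alter how far C6-C2 has come, compared with O4-C1? What charge does C2 carry at each transition state?

Energies next, on one footing: the level is ωB97M-V/def2-TZVP//B3LYP-D3(BJ)/def2-SVP in the gas phase, the energies are given in electronic energy and a barrier is counted from the separated molecules, unless something else is named. Taking the two members in order, from the trifluoromethyl member to the difluoromethyl member the barrier in electronic energy above the separated molecules at ωB97M-V/def2-TZVP//B3LYP-D3(BJ)/def2-SVP in the gas phase goes up by 1.2 kcal/mol, from 6.8 kcal/mol to 8.0 kcal/mol.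

Now I look at each transition state in turn. For bonds and charges I fix the terms: the bond orders are of Wiberg's kind, in the IAO basis and the charges are IAO charges, at B3LYP-D3(BJ)/def2-SVP. The group sits on C2. The bonds to ask about are C6-C2, then O4-C1. How do they stand in the trifluoromethyl member? O4-C1 and C6-C2 are about equally far along at the transition state of the trifluoromethyl member. And in the difluoromethyl member? C6-C2 and O4-C1 are about equally far along at the transition state of the difluoromethyl member. Where on the path do I stand? The transition state is early in both members.

Back to the carbon that bears the group. The calculation has a charge of -0.11 e on C2 at the transition state of the trifluoromethyl member. Beside it I put a charge of -0.09 e on C2 at the transition state of the difluoromethyl member.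

What about the other reacting atoms and the two new bonds? The two members are about the same in the C6-C2 distance, the O4-C1 distance, the charge on C6, the charge on O4 and the charge on C1, all at the transition state.

Where does the step end? The reaction energy in electronic energy between the separate, relaxed molecules of the two sides at ωB97M-V/def2-TZVP//B3LYP-D3(BJ)/def2-SVP in the gas phase for the trifluoromethyl member, -39.4 kcal/mol, and that for the difluoromethyl member, -38.5 kcal/mol, are about the same.

Last check on the barriers. The barrier in electronic energy above the separated molecules at B3LYP-D3(BJ)/def2-SVP in the gas phase for the trifluoromethyl member, 0.9 kcal/mol, and that for the difluoromethyl member, 1.2 kcal/mol, are about the same.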